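How high is the barrier when the cyclobutene adds to this tetrazine, and how long are the two new bonds at the saddle point?

Let us begin with the drawn structures: `c1c(C(Nc2nc3c(ccnc3-c3cccs3)[nH]2)=O)ccc(-[c:4]2[n:5][n:6][c:10]([n:1][n:3]2)C)c1.C1C[CH:8]=[CH:7]1>>c12c(-c3sccc3)nccc2[nH]c(n1)NC(c1ccc([C@@:4]23[N:3]=[N:1][C@:10](C)([N:6]=[N:5]3)[C@H:7]3[C@@H:8]2CC3)cc1)=O`

Read the left side first. The substrate holds a six-membered ring of four nitrogens and two carbons. One ring carbon, C10, bears a methyl group. The other, C4, bears a para-substituted phenyl ring that carries an amide. The double bond of the cyclobutene joins C7 and C8. On the right, C4 is bonded to C8 and C10 is bonded to C7, so two new bonds form. In the product the ring nitrogens are drawn with two double bonds, one between N5 and N6 and one between N1 and N3, and the C7-C8 double bond has become a single bond.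

The drawing shows a cycloaddition of an alkene to a tetrazine, as far as the bicycle that still holds nitrogen.

Before any number, take the forecast. The forecaster had the drawings, the bonds that change, the method and the questions, but no number. The forecaster reasoned that the four ring nitrogens would strongly lower the acceptor orbital of the substrate. The aryl group on C4 should lower it a little further. The methyl group on C10 should raise it slightly. The forecaster judged the cyclobutene to be not very reactive as an alkene. The forecaster mistakenly took the hydrogens of its double bond, which in fact lie in the plane of the ring, to be pre-bent, and reasoned that this should still reduce the cost of distortion. The forecaster argued that the binding of the two partners would add to the height of the barrier. The large aryl substituent might strengthen that binding. From these points the forecaster inferred a figure for the barrier.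

The forecaster expected the two forming bonds to differ mildly. The forecaster reasoned that the small methyl group on C10 would allow the alkene an easier approach. Bonding first at C10 should leave C4 planar for longer and should keep the aryl conjugation. The forecaster therefore expected C10-C7 to be the shorter forming bond and C4-C8 the longer.

Now to the calculation. A neural network potential named OrbMol v2 supplied coordinates and energies. The potential imitates ωB97M-V/def2-TZVPD. A small network taught on similar steps at the potential's target DFT level corrected both geometries and energies. Next comes the convention for the energies: numbers mean gas-phase electronic energy, measured from the complex of the two partners.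

How high, then, is the climb? The calculation gives a barrier of 13.9 kcal/mol. The blind guess of 17.0 kcal/mol for the barrier proved 3.1 kcal/mol too high. For the step as a whole there is a -23.8 kcal/mol reaction energy, from the first minimum to the last. The start is one located arrangement of the partners, in one conformer, which need not be the lowest.

Now the bonds. GFN2-xTB provided both the charges and the Wiberg bond orders. The saddle point has a bond order of 0.27 for C4-C8 in the transition structure and a bond order of 0.30 for C10-C7. The alkene bond shows a bond order of 1.53 for C8-C7. Around C4 the ring has a bond order of 1.24 for N5-C4 and a bond order of 1.23 for C4-N3. Around C10 it has a bond order of 1.24 for C10-N6 and a bond order of 1.23 for C10-N1. The two nitrogen-nitrogen bonds show a bond order of 1.53 for N6-N5 and a bond order of 1.54 for N3-N1.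

In the product the new bonds show a C4-C8 separation of 1.55 Å at the path's product end and a C10-C7 distance of 1.54 Å at the end of the path.

Back at the transition state, the computed structure has C4-C8 measuring 2.18 Å at the saddle point. The guess of 2.28 Å for C4-C8 lay 0.10 Å too long. The other new bond shows C10-C7 of length 2.13 Å in the transition state. The guess of 2.17 Å for C10-C7 lay 0.04 Å too long.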